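`O=C(O)[C@@H:1]1[CH:7]=[CH:8][CH2:9]1`

What happens to the bonds of this small ring acid when the ring opens, and how high is the barrier for that?

Start with what is drawn on and beside the reacting atoms. C1 carries the carboxylic acid group and one hydrogen, and it is a stereocentre with a defined configuration. Its two ring neighbours are C7 and C9. C7 carries one hydrogen and is double-bonded to C8, which also carries one hydrogen. C9 is a methylene carbon with two hydrogens, joined to both C8 and C1. The carboxylic acid group is the one substituent on the ring, and the carbons C7, C8 and C9 carry hydrogens alone. The four carbons make up a four-membered ring. The reaction as drawn is `O=C(O)[C@@H:1]1[CH:7]=[CH:8][CH2:9]1>>O=C(O)/[CH:1]=[CH:7]/[CH:8]=[CH2:9]`.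

The step drawn here, read from left to right, is an electrocyclic ring opening of a cyclobutene.

Now take the bonds one at a time. The single bond C1-C9 breaks; it is the ring bond between the carbon with the acid group and the methylene carbon, and it is the one bond lost in this step. C1-C7, a single bond in the ring, rises to a double bond. C8-C9, also a single bond in the ring, rises to a double bond. C7-C8, the double bond of the ring, drops to a single bond. Each of these three changes lies between atoms that are already joined, and no bond forms between a new pair of atoms. The carbon-oxygen bonds of the carboxylic acid group stay as drawn, and so does the bond from its carbon to C1.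

The product is an open chain with the new double bonds C1-C7 and C8-C9. C1 has lost its stereocentre and now bears the carboxylic acid group and one hydrogen on a double bond drawn trans, with the acid group and C8 on opposite sides of C1-C7. C9 is now a terminal methylene end.

Gas phase, electronic energies, barriers from the reactant at its lowest located minimum; the geometries come from B3LYP-D3(BJ)/def2-SVP. The barrier of this step: 30.9 kcal/mol at B3LYP-D3(BJ)/def2-SVP; 28.7 kcal/mol at B3LYP-D3(BJ)/def2-TZVP; the move, -2.2 kcal/mol. The 208 steps of its class computed alike show -2.1 kcal/mol in the median for that change, eight of ten between -2.4 kcal/mol and -1.6 kcal/mol: this step lies inside that span. In eight of ten or more of these steps the class's median, added to the barrier at B3LYP-D3(BJ)/def2-SVP, gave the barrier at B3LYP-D3(BJ)/def2-TZVP to within 0.5 kcal/mol: on a next step of the class computed alike allow for that much. On this step itself 30.9 kcal/mol with the median added gives 28.8 kcal/mol, 0.1 kcal/mol from the 28.7 kcal/mol at B3LYP-D3(BJ)/def2-TZVP: within that allowance.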